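Notes to self on this one. Reactant end of the path, no bond has started to change, so take the molecule as drawn: `CC[C@@:8]1(c2ccc(F)cc2)[CH2:1][C:6](=O)[O:2]1`. The other end of the path holds two molecules, `CC[C:8](c1ccc(F)cc1)=[O:2]` and `O=[C:6]=[CH2:1]`. As drawn, from left to right, this step is a [2+2] cycloreversion of a beta-lactone to a ketene and a carbonyl compound.

Go round the reactant atom by atom. It holds a four-membered ring, and that ring is a lactone. C8 is the quaternary carbon: in the ring it is bonded to C1 and O2, and outside the ring it carries an ethyl group and a para-fluorophenyl group. With those four different partners, C8 is the stereocentre of the molecule. C1 is a methylene carbon with two hydrogens, and it stands between C8 and C6. C6 is the carbonyl carbon of the lactone, bonded to C1, to the ring oxygen O2 and to its own carbonyl oxygen. O2 is the ester oxygen, bonded to C6 and C8.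

Now the bonds. C1-C8 breaks. O2-C6 breaks. These two are opposite edges of the ring and share no atom, so the ring falls into two fragments. The other two ring bonds stay and change their order: C8-O2 rises to a double bond, and C1-C6 rises to a double bond as well. Two bonds break here, and no pair of atoms ends up bonded that was unbonded in the reactant.

The two fragments are the two products. The one holding C8 and O2 is the ketone: C8 keeps the ethyl group and the para-fluorophenyl group, now with a double bond to O2, and the stereocentre is gone. The one holding C1 and C6 is ketene itself: C1 is its methylene end, and C6 stands between C1 and the carbonyl oxygen it brought along.

So, what the reacting atoms bear: both substituents of the step sit on C8, the aryl group and the ethyl group. C1 has nothing but its two hydrogens, and C6 has nothing beyond its carbonyl oxygen. O2 carries no group at all.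

The question for the path: how far have C1-C8 and O2-C6 come at the saddle point?

How far a bond has come means the share that it has made of its change in Wiberg bond order between the path's two ends; energies are electronic, at B3LYP-D3(BJ)/def2-SVP, in the gas phase, counted from the minimum at the reactant end of the path. This step's barrier is 47.5 kcal/mol and its reaction energy +20.7 kcal/mol. The saddle point has C1-C8 at 2.43 Å (bond order 0.28) and O2-C6 at 1.60 Å (bond order 0.62). The 143 steps of its class, computed alike, have a median of 62% for how far the two breaking bonds have come at the saddle point, and eight of ten lie between 55% and 68%; here it is 56% on the mean: this step lies at the lower edge of that span. These steps split at their median reaction energy, +25.4 kcal/mol: the less uphill half has its saddle points at a median of 57%, the other half at 65%: in this class the bonds have come less far at the saddle points of the less uphill steps; this step is of the less uphill half. Its class beside two others computed alike, in the order of their median reaction energies; each gives that median and the median of how far the bonds have come at the saddle points: 166 steps of the kind a 1,3-dipolar cycloaddition of a nitrile ylide to an alkene: -61.9 kcal/mol, 23%; 53 steps of the kind a [2+2] cycloaddition of a ketene with an alkene to a cyclobutanone: -28.4 kcal/mol, 41%; this step's own class, 143 steps: +25.4 kcal/mol, 62%. At the more reliable ωB97M-V/def2-TZVP the median reaction energy for the 1,3-dipolar cycloaddition of a nitrile ylide to an alkene would be about -70 kcal/mol in place of -61.9 kcal/mol.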